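Question: for the rearrangement `C[N:2]1C[CH:1]1C[O:3][CH:4]=O>>C[N:2](C[CH:1]1C[O:3]1)[CH:4]=O`, say which bonds change, describe the saddle point, and give the barrier in both directions.

Four bonds are involved. C1-N2 breaks and C4-O3 breaks; C1-O3 forms and N2-C4 forms. The reactant `C[N:2]1C[CH:1]1C[O:3][CH:4]=O` holds a three-membered ring made of N2, C1 and one methylene carbon, and N2 also bears a methyl group. C1 carries a second methylene group, which is bonded to O3, and O3 is bonded to the formyl carbon C4. In the product `C[N:2]([CH:4]=O)C[CH:1]1C[O:3]1` the formyl group sits on N2, and O3 has closed a three-membered ring with C1 and the methylene carbon that it was bonded to from the beginning. One small ring is therefore exchanged for another, and the formyl group changes hands from oxygen to nitrogen. The four reacting atoms C1, N2, C4 and O3 form a ring of four atoms at the transition state.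

Two exchanges share that ring: one at C4, where oxygen is replaced by nitrogen, and one at C1, where nitrogen is replaced by oxygen. What is open is this. How are the four distances distributed at the saddle point? Which of the two exchanges has come further there? And how does O3 look when it stands between its two carbon partners?

On the geometry, the calculation gives 1.89 Å for C1-N2 and 2.51 Å for C4-O3 and 2.23 Å for C1-O3 and 1.43 Å for N2-C4 at the transition state. To turn distances into shares of change a convention is needed: by bond order is meant the Wiberg bond order in the IAO basis, by charge the IAO charge, at B3LYP-D3(BJ)/def2-SVP on the data set's geometries. At the formyl carbon, the calculation finds that C4-O3 has made 89% of its change in bond order at the transition state, and N2-C4 has made 84% of its change in bond order. At the ring carbon, it finds that C1-N2 has made 55% of its change in bond order, and C1-O3 has made 31% of its change in bond order. Comparing the two new bonds directly, N2-C4 is further along than C1-O3 at the transition state. Comparing the two breaking bonds, C4-O3 is further along than C1-N2 at the transition state. For the four bonds as a group, on average the four forming and breaking bonds stand at 65% of their change in bond order at the transition state, and the calculation's verdict on the position is that the transition state is late.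

What does this mean for O3, which has weak ties to both carbons in this picture? The calculation puts a charge of -0.65 e on O3 at the transition state, next to a charge of 0.31 e on C4.

Now the energies, with the convention stated beforehand: unless something else is named, an energy here is an electronic energy at B3LYP-D3/TZVP in the gas phase, and a barrier is counted from the reactant as the data set optimised it on its own. The energies are the RGD1 data set's own, at B3LYP-D3/TZVP; the set assigned the saddle point to this reaction with a trained classifier and reports no path followed from it at a DFT level; bond orders and charges are ours, at B3LYP-D3(BJ)/def2-SVP on the data set's geometries. The data set lists this step in the opposite direction: the side told here as the reactant is the one that it lists as the product, and the barrier told here is counted from the data set's own energies of the saddle point and of that side. For the height of the saddle point the calculation gives a barrier in electronic energy at B3LYP-D3/TZVP in the gas phase (above the reactant as the data set optimised it on its own) that comes to 60.3 kcal/mol. For the comparison of the two sides it gives a reaction energy in electronic energy at B3LYP-D3/TZVP in the gas phase (between the molecules of the two sides, each as the data set optimised it on its own) that comes to -4.8 kcal/mol. For the way back, from the formamide with its oxygen ring to the formate with its nitrogen ring, it gives a reverse barrier of 65.0 kcal/mol in electronic energy at B3LYP-D3/TZVP in the gas phase (above the product as the data set optimised it on its own).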